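`[BH3-:7][NH3+:6].C/[CH:1]=[N:5]/C>>[BH2:7][NH2:6].C[CH2:1][NH:5]C`

`[BH3-:7][NH3+:6].C/[N:5]=[CH:1]/c1cccc(C#N)c1>>[BH2:7][NH2:6].C[NH:5][CH2:1]c1cccc(C#N)c1`

One class holds both reactions shown: taken from left to right as drawn, either one is a transfer of two hydrogens from an amine borane to an imine.

The methyl member and the 3-cyanophenyl member share their amine borane on the left-hand side, with H6 on N6 and H7 on B7. They also share the molecule it becomes on the right-hand side, B7 joined to N6 with two hydrogens left on each atom. Beside the amine borane, each left-hand side holds an imine, with C1 double-bonded to N5 and a methyl group on N5. Each right-hand side holds the amine that comes from it. The right-hand side has two bonds that the left-hand side has not: H6-N5 and H7-C1. Two bonds of the left-hand side are gone: H6-N6 and B7-H7. C1-N5 drops to a single bond. The one group that is changed stands on C1: a methyl group in the methyl member, a 3-cyanophenyl group in the 3-cyanophenyl member. On both sides of each reaction, this group sits directly on C1, an atom whose bonds change. The cyano group stands further off, at the meta position of the benzene ring, with ring atoms between it and C1.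

Lower means more negative or less positive, and a lower member is named only where the two differ by more than 1.0 kcal/mol; reactants and products keep their gas-phase structures, and the solvent model is applied to these in a single-point calculation; only the medium changes; the reaction energies stay electronic and at B3LYP-D3(BJ)/def2-SVP; either member's reaction energy is a difference between the separate, relaxed molecules of the two sides: right-hand side less left-hand side.

Taken in the gas phase, the reaction energy is -26.5 kcal/mol in the methyl member's case and -24.5 kcal/mol in the 3-cyanophenyl member's: a difference of 2.0 kcal/mol, and the methyl member lies lower.

The methyl member has a reaction energy of -20.1 kcal/mol in a conductor-like polarizable continuum model of toluene, the 3-cyanophenyl member one of -18.5 kcal/mol; the two differ by 1.6 kcal/mol, with the methyl member the lower.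

On paper, the 3-cyanophenyl member's reaction forwards and the methyl member's backwards add up to an exchange, whose energy is the 3-cyanophenyl member's reaction energy less the methyl member's.

The step from the gas phase to the conductor-like model of toluene changes the reaction energy of the methyl member by +6.4 kcal/mol and that of the 3-cyanophenyl member by +6.0 kcal/mol; the difference between the two changes by 0.4 kcal/mol, from +2.0 kcal/mol to +1.6 kcal/mol.

From 125 reactions of this class 151 pairs were formed and counted: a reaction energy shifts by 6.0 kcal/mol in the median, a difference by 0.3 kcal/mol (sizes only); eight in ten differences change by 0.6 kcal/mol at most; of 95 pairs with a lower member in the gas phase, that member is still the lower in the conductor-like model of toluene in 93, the other one in none, and the call is too close in 2; that count includes this pair.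

If a further pair from the class is to be judged, take the difference in the conductor-like model of toluene to be its value in the gas phase: within 0.6 kcal/mol of that value eight times out of ten; of the 95 ranked pairs the ranking survives in 93; for a single reaction energy the median shift is 6.0 kcal/mol, two times the difference's 0.3 kcal/mol or more; agreement between the two settings is counted; the accuracy of the continuum model is a separate matter.

The rule, applied to this pair, misses by 0.4 kcal/mol, within the 0.6 kcal/mol allowed; the methyl member stays the lower member, in the gas phase and in the conductor-like model of toluene.

How often such an estimate holds was counted on some computed cases of the class; for further cases it may hold less often.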